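How high is the barrier of the step `C[C:2]1([C:1](=O)C2CCC2)[CH:3]=[CH:7][CH:4]=[CH:9]1>>C[C:2]1=[CH:9][CH:4]=[CH:7][C@@H:3]1[C:1](=O)C1CCC1`, and what does that word stand for when one saddle point can be quoted as several numbers?

C1-C3 has to form and C1-C2 has to break. The carbonyl carbon C1, which also carries the four-membered ring, leaves C2 and ends on C3, the ring neighbour of C2. C2 keeps its methyl group and C3 keeps its hydrogen. The five-membered ring made of C2, C3, C7, C4 and C9 stays closed, but its double bonds move: C2-C9 rises to a double bond, C7-C4 rises to a double bond, C3-C7 drops to a single bond and C4-C9 drops to a single bond. The step drawn here, read from left to right, is a [1,5]-sigmatropic shift of an acyl group around a cyclopentadiene ring.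

Three questions are open. How high does the saddle point stand above the reactant? Does that figure stay put when the level changes on the same structures, or when a continuum medium surrounds the molecule? Where does the path end, relative to its start?

A barrier is a difference between two energies, so each quoted figure needs its kind of energy, its zero, its level and its medium. For this answer, unless something else is named, an energy here is an electronic energy at ωB97M-V/def2-TZVP on geometries from B3LYP-D3(BJ)/def2-SVP in the gas phase and a barrier is counted from the reactant at its lowest located minimum. On that count, the acyl shift from C2 to C3 has a 28.9 kcal/mol barrier at ωB97M-V/def2-TZVP//B3LYP-D3(BJ)/def2-SVP in the gas phase, in electronic energy, above the reactant at its lowest located minimum. This is the reference figure for what comes next.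

Now keep the structures and change only the way their energies are evaluated. Level after level on the same structures (the saddle point and the minima on both sides, from B3LYP-D3(BJ)/def2-SVP), the barrier in electronic energy above the reactant at its lowest located minimum in the gas phase reads 26.1 kcal/mol at B3LYP-D3(BJ)/def2-SVP, 25.8 kcal/mol at B3LYP/6-31G(d), 27.5 kcal/mol at M06-2X/6-31G(d), 27.2 kcal/mol at M06-2X/def2-TZVP and 28.9 kcal/mol at ωB97M-V/def2-TZVP. Each of these can also be held against the level that supplied the geometries. For the first comparison, set against B3LYP-D3(BJ)/def2-SVP, B3LYP/6-31G(d)//B3LYP-D3(BJ)/def2-SVP moves the barrier, counted from the reactant at its lowest located minimum, by 0.3 kcal/mol: the two values count as about the same; both barriers are in electronic energy in the gas phase. For the second, set against B3LYP-D3(BJ)/def2-SVP, M06-2X/6-31G(d)//B3LYP-D3(BJ)/def2-SVP raises the barrier, counted from the reactant at its lowest located minimum, by 1.4 kcal/mol; both barriers are in electronic energy in the gas phase. For the third, set against B3LYP-D3(BJ)/def2-SVP, M06-2X/def2-TZVP//B3LYP-D3(BJ)/def2-SVP raises the barrier, counted from the reactant at its lowest located minimum, by 1.1 kcal/mol; both barriers are in electronic energy in the gas phase.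

The last variable is what surrounds the molecule, and two media each come with two continuum models. For one medium, the barrier, counted from the reactant at its lowest located minimum, falls by 1.3 kcal/mol on the way from the gas phase into a conductor-like polarizable continuum model of acetonitrile, at B3LYP-D3(BJ)/def2-SVP, in electronic energy. With its second model, the barrier, counted from the reactant at its lowest located minimum, falls by 1.6 kcal/mol on the way from the gas phase into the SMD (solvation model based on density) continuum model of acetonitrile, at B3LYP-D3(BJ)/def2-SVP, in electronic energy. For the other medium, the barrier, counted from the reactant at its lowest located minimum, moves by 0.6 kcal/mol on the way from the gas phase into a conductor-like polarizable continuum model of toluene, at B3LYP-D3(BJ)/def2-SVP, in electronic energy: the two values count as about the same. With its second model, the barrier, counted from the reactant at its lowest located minimum, moves by 0.6 kcal/mol on the way from the gas phase into the SMD (solvation model based on density) continuum model of toluene, at B3LYP-D3(BJ)/def2-SVP, in electronic energy: the two values count as about the same.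

The remaining question is where the step leads: to a ring with the acyl group on C3 and the methyl group alone on C2. The path shows a -3.4 kcal/mol reaction energy at B3LYP-D3(BJ)/def2-SVP in the gas phase, in electronic energy, between the minima at the two ends of the path. The step ends with a -2.2 kcal/mol reaction energy at ωB97M-V/def2-TZVP//B3LYP-D3(BJ)/def2-SVP in the gas phase, in electronic energy, between the minima at the two ends of the path.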